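In `C[Si](C)(C)C[C:6]([S:3][CH2:2][CH:8]=[CH2:7])=[CH2:9]` the sulfur atom S3 joins two unsaturated fragments. On one side stands an allyl group, made of the methylene carbon C2, the carbon C8 and the terminal methylene carbon C7. On the other side stands a vinyl group, in which C6 carries the sulfur, the terminal methylene carbon C9 and a methylene group that bears a trimethylsilyl group. The product `C[Si](C)(C)C[C:6](=[S:3])[CH2:9][CH2:7][CH:8]=[CH2:2]` has the same atoms joined differently. C9-C7 forms between the two terminal methylene carbons. S3-C2 breaks. C6-S3 rises to a double bond, and C2-C8 rises to a double bond. C9-C6 drops to a single bond, and C8-C7 drops to a single bond. The reacting atoms S3, C2, C8, C7, C9 and C6 make up a ring of six atoms at the transition state, and its shape is a boat.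

From the structures alone a forecaster worked out what should happen. The forecaster reasoned that the bond from sulfur to carbon is long and weak and would therefore stretch readily. It reasoned that the long bonds at sulfur would keep the two terminal carbons apart, so that the new bond should have to span a wide gap. The forecaster thought that the boat shape would cost energy against a chair, and it expected the barrier to stand above that of a chair path for this reason. The silyl-bearing substituent on C6 was expected to help a little. On timing, the forecaster expected the cleavage at sulfur to run in front of the carbon-carbon bond formation. The forecaster judged that the transition state would be early in terms of the new bond, and it argued that the product should not differ enough in stability from the reactant to push it to the other end. The path was expected to pass through a single transition state, and no intermediate was expected on it.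

Two conventions come before the numbers: the bond orders are of Wiberg's kind, in the IAO basis and the charges are IAO charges, and what follows is electronic energy at B3LYP-D3(BJ)/def2-SVP in the gas phase wherever nothing else is named, with each barrier counted from the minimum at the reactant end of the path. The place to look in the middle of the path is the pair of bonds at the two ends of the allyl group: at 50% of the stretch of the path in which the bonds change the electronic energy at B3LYP-D3(BJ)/def2-SVP in the gas phase is 22.7 kcal/mol above the minimum at the reactant end of the path, with C9-C7 at 2.32 Å (bond order 0.28), S3-C2 at 2.38 Å (0.49). Where is the top of the path? The transition state lies at 56% of the stretch of the path in which the bonds change. The calculation gives there a barrier in electronic energy above the minimum at the reactant end of the path at B3LYP-D3(BJ)/def2-SVP in the gas phase that comes to 23.1 kcal/mol. A single-point energy on the same geometry yields a barrier in electronic energy above the minimum at the reactant end of the path at ωB97M-V/def2-TZVP//B3LYP-D3(BJ)/def2-SVP in the gas phase that comes to 30.9 kcal/mol. As to the height, the blind forecast of 29.0 kcal/mol for the barrier in electronic energy above the minimum at the reactant end of the path at B3LYP-D3(BJ)/def2-SVP in the gas phase lies 5.9 kcal/mol over the calculated value. On the location of the saddle point: the blind forecast that the transition state would be early does not hold: judged by how far the bond changes have come, the transition state is central. What remains to inspect is the product end, where the new carbon-carbon contact and the gap at sulfur can be read again: at 100% of the stretch of the path in which the bonds change the electronic energy at B3LYP-D3(BJ)/def2-SVP in the gas phase is 5.5 kcal/mol above the minimum at the reactant end of the path, with C9-C7 at 1.62 Å (bond order 0.92), S3-C2 at 2.81 Å (0.04). The blind forecast that the path would run in one stage holds: the path has a single stage. Concerning the sequence of the two bonds, the forecast that S3-C2 would change before C9-C7 along the path has the numbers leaning toward it: they put S3-C2 ahead, though not by enough on every measure for a firm call.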